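The groups on and next to the reacting atoms can be read from the drawing: `CC(C)[C@@:9](C)([CH3:1])[S@@:8](C)=[O:2]>>CC(C)[C:9](C)=[CH2:1].C[S:8][OH:2]`. As drawn, from left to right, this step is a sulfoxide syn elimination.

The reactant, `CC(C)[C@@:9](C)([CH3:1])[S@@:8](C)=[O:2]`, is a neutral sulfoxide in which S8 bears O2, a methyl group and the carbon C9. S8 is the one stereocentre drawn in this molecule. C9 carries no hydrogen of its own: its four neighbours are S8, an isopropyl group, an unlabelled methyl group and the methyl carbon C1. C1 carries three hydrogens, and H1 is the one that moves. The unlabelled methyl group and the methine carbon of the isopropyl group also stand next to C9 and also carry hydrogen, but the step as drawn leaves those hydrogens in place. O2 has S8 as its sole neighbour in the reactant.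

One molecule gives two in this step. Two bonds break, H1-C1 and C9-S8, and one bond forms, H1-O2. C1-C9, a single bond in the reactant, rises to a double bond. The hydrocarbon product, `CC(C)[C:9](C)=[CH2:1]`, has C1 as a methylene end with two hydrogens, while C9, now free of sulfur, bears the isopropyl group and the methyl group at the other end of the new double bond. The second product, `C[S:8][OH:2]`, is a sulfenic acid: S8 bears its methyl group and a singly bonded O2, and O2 bears the former H1.

Gas phase, electronic energies, barriers from the reactant at its lowest located minimum; the geometries come from B3LYP-D3(BJ)/def2-SVP. This step's barrier reads 20.7 kcal/mol at B3LYP-D3(BJ)/def2-SVP and 33.5 kcal/mol at ωB97M-V/def2-TZVP, a move by +12.8 kcal/mol. In its class, 48 steps computed alike, the same change comes to +12.1 kcal/mol in the median and to between +10.3 kcal/mol and +13.9 kcal/mol in eight of ten: this step lies inside that span. The barrier at B3LYP-D3(BJ)/def2-SVP with the class's median added came within 1.8 kcal/mol of the barrier at ωB97M-V/def2-TZVP in eight of ten or more of these steps: allow for as much on a next step of the class. For this step the sum is 32.8 kcal/mol and the barrier at ωB97M-V/def2-TZVP 33.5 kcal/mol: 0.7 kcal/mol apart, within the allowance; taken as it is, the barrier at B3LYP-D3(BJ)/def2-SVP misses that at ωB97M-V/def2-TZVP by 12.8 kcal/mol; this step is one of the 48 steps counted.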